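The reaction as drawn, `C[C:5](Cl)=[C:6]=O.CCC[CH:3]=[O:2]>>CCC[C@@H:3]1[C@@:5](C)(Cl)[C:6](=O)[O:2]1`, joins two partners, and the groups on them can be read off directly. In the ketene `C[C:5](Cl)=[C:6]=O`, C5 carries a methyl group and a chlorine atom, and its double bond runs to C6, which is also doubly bonded to a terminal oxygen that bears no label. C6 has no substituent of its own: its neighbours are C5 and that oxygen. In the aldehyde `CCC[CH:3]=[O:2]`, C3 is the carbonyl carbon: it carries a hydrogen and a propyl chain, and its double bond runs to O2, which has no other neighbour. Methyl and chlorine thus stand on one reacting carbon and the propyl chain on the other, and neither C6 nor O2 carries such a group.

The product `CCC[C@H:3]1[O:2][C:6](=O)[C@:5]1(C)Cl` is drawn with a four-membered ring of three carbons and one oxygen, a beta-lactone. Reading round that ring gives C3, C5, C6 and O2, and O2 is bonded back to C3. Two bonds must form to reach it. C5-C3 forms between the carbon bearing methyl and chlorine and the carbonyl carbon of the aldehyde. C6-O2 forms between the central ketene carbon and the aldehyde oxygen. Both are new bonds in the same step, and the drawn structures say nothing about how far either has gone at the saddle point. The unlabelled oxygen on C6 stays doubly bonded, and in the product it is the carbonyl oxygen of the lactone.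

Counted by neighbours, C3 and C5 each pass from three to four, C6 from two to three and O2 from one to two. So every labelled atom takes on exactly one new bond, and nothing leaves: all atoms of both partners are found in the product. C3 and C5 each end with four different groups, and the product as drawn has two stereocentres, each written with a defined configuration. The structures leave open how high the saddle point lies that connects them.

Each number in a solvent rests on single points at the gas-phase geometries, in electronic energy at B3LYP-D3(BJ)/def2-SVP, and is set against the gas phase; the barrier is counted from the complex of the two partners; up to 0.5 kcal/mol counts as about the same. For this step the calculation arrives at a barrier of 22.5 kcal/mol in the gas phase. Acetonitrile lowers the barrier by 4.1 kcal/mol in the conductor-like model and lowers it by 4.8 kcal/mol in SMD. Toluene lowers the barrier by 2.1 kcal/mol in the conductor-like model and lowers it by 2.2 kcal/mol in SMD. In the conductor-like model the barrier comes out 2.0 kcal/mol lower in acetonitrile than in toluene. Charges are IAO charges. The labelled atoms are C3, the carbonyl carbon of the aldehyde, O2, its oxygen, C5, the carbon bearing methyl and chlorine, and C6, the central carbon of the ketene; C5-C3 and C6-O2 form, and C5-C6 and C3-O2 each drop to a single bond. The labelled atoms bear 0.13 e less charge, whatever its sign, at the transition state than at the reactant end of the path. In every 100 steps computed alike whose labelled atoms bear over 0.10 e less charge, signs aside, at the transition state, acetonitrile in the conductor-like model lowers the barrier in 31, raises it in 34 and leaves it about the same in 35: this step belongs to the 31 with the lower barrier; in SMD acetonitrile lowers this step's barrier.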